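`CC[C:6](=[O:5])[SiH3:3]`

On the carbonyl carbon C6 sit an ethyl group and a silyl group whose silicon, Si3, bears three hydrogens, and the oxygen O5 is bound to C6 alone, by a double bond: `CC[C:6](=[O:5])[SiH3:3]>>CC[C:6][O:5][SiH3:3]`. As drawn, from left to right, this step is a 1,2-shift of silicon from carbon to oxygen in an acylsilane. On the product side the Si3-O5 bond is new and the Si3-C6 bond is gone: silicon passes from C6 to O5. C6-O5 drops to a single bond. O5, terminal in the reactant, bridges C6 and Si3 in the product. C6 has two neighbours on the product side, the methylene carbon of the ethyl group and O5, and bears no hydrogen. The molecule on the right is a neutral carbene, an isomer of the acylsilane on the left, with no formal charge drawn on any atom. Electronic energies in the gas phase are used throughout; each reaction energy is taken between the reactant and the product, each at its lowest located minimum; both levels are run on one set of geometries, from B3LYP-D3(BJ)/def2-SVP. For this step the calculation gives a reaction energy of 35.0 kcal/mol at B3LYP-D3(BJ)/def2-SVP and of 28.2 kcal/mol at ωB97M-V/def2-TZVP; that is a shift of -6.8 kcal/mol. Among the 105 steps counted for this class, the same change of level shifts the reaction energy by -6.6 kcal/mol in the median, by -6.9 kcal/mol to -6.3 kcal/mol in eight of ten; this step, one of those counted, lies inside that span. With a further step of this class in hand, the class's rule gives its reaction energy at ωB97M-V/def2-TZVP as the one at B3LYP-D3(BJ)/def2-SVP less 6.6 kcal/mol, allowing 0.3 kcal/mol, that span's farthest reach from its median; the margin is on the shift between the two levels alone, not on how accurate either level is. On this step: 35.0 kcal/mol less 6.6 kcal/mol gives 28.4 kcal/mol; at ωB97M-V/def2-TZVP the calculation gives 28.2 kcal/mol; 0.2 kcal/mol apart, inside the margin.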